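Bonds to be made and broken, by atom label, come from this drawing: `C[C@@H:1]1[CH:9]=[C:5](C(=O)C(F)(F)F)[CH2:8][N:6]=[N:2]1>>C/[CH:1]=[CH:9]/[C:5](C(=O)C(F)(F)F)=[CH2:8].[N:6]#[N:2]`. The step drawn here, read from left to right, is a retro-Diels-Alder loss of dinitrogen from a 3,6-dihydropyridazine to a diene. C1-N2 and C8-N6 are the two bonds that break, and both are ring bonds of the reactant. The reactant is a six-membered ring running C1, C9, C5, C8, N6, N2 and back to C1, with double bonds at C9-C5 and N6-N2. C1 is a stereocentre carrying a methyl group and one hydrogen. C8 is a methylene carbon between C5 and N6. C9 has one hydrogen. C5 has no hydrogen and carries the trifluoroacetyl group, whose carbonyl carbon is bonded directly to C5. Breaking C1-N2 and C8-N6 frees N2 and N6 as one molecule, dinitrogen, in which N6-N2 rises to a triple bond. On the carbon side, C1-C9 rises to a double bond, C5-C8 rises to a double bond, and C9-C5 drops to a single bond. The open chain that remains is the diene: C8 is its terminal methylene, C1 stands at the other end, and C1-C9 is drawn trans. The stereocentre at C1 is gone. The level is B3LYP-D3(BJ)/def2-SVP throughout, and the kind of energy is electronic; barriers are heights above the reactant at its lowest located minimum; the geometries are those optimised in the gas phase, and a solvent model enters by single-point energies on them. For this step the calculation gives a barrier of 7.5 kcal/mol in the gas phase and of 9.1 kcal/mol in a conductor-like polarizable continuum model of acetonitrile; the shift with the change of medium is +1.6 kcal/mol. With 345 steps of this class counted, the median shift of the barrier is +1.9 kcal/mol; eight of ten lie between +0.8 kcal/mol and +2.3 kcal/mol; this step, itself counted, lies within that span. For a further step that belongs to this class, the class's rule gives that step's barrier in the conductor-like model of acetonitrile as the one in the gas phase plus 1.9 kcal/mol; the margin on that is 1.1 kcal/mol, the span's greatest distance from the median; what the margin covers is the shift's spread among the counted steps, not a model's error; at 1.1 kcal/mol the margin is over half of the median's 1.9 kcal/mol: the rule says which way the barrier shifts rather than how far. This step's barrier by the rule is 7.5 kcal/mol plus 1.9 kcal/mol, which is 9.4 kcal/mol, beside 9.1 kcal/mol computed in the conductor-like model of acetonitrile; the gap, 0.3 kcal/mol, lies inside the margin; with nothing added the gap would be 1.6 kcal/mol.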